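`Clc1ccc([CH2:7]/[CH:9]=[CH:3]\[CH:5]=[CH2:6])cc1`

Bonds to track: H7-C7 breaks and H7-C6 forms. That is the whole event as far as sigma bonds go: one hydrogen leaves the methylene carbon next to the chlorophenyl ring and arrives at the terminal methylene end of the chain. The reactant is `Clc1ccc([CH2:7]/[CH:9]=[CH:3]\[CH:5]=[CH2:6])cc1`, the product `Clc1ccc(/[CH:7]=[CH:9]/[CH:3]=[CH:5]\[CH3:6])cc1`.

Reading along the chain between the two ends: C7, C9, C3, C5, C6. In the reactant C7-C9 is drawn single, C9-C3 double, C3-C5 single and C5-C6 double. In the product every one of these is switched. C7-C9 rises to a double bond, C9-C3 drops to a single bond, C3-C5 rises to a double bond, C5-C6 drops to a single bond. So the diene unit moves one position toward the aryl ring, C7 becomes an alkene carbon attached directly to that ring, and C6 becomes a methyl group. H7 travels from one end of a five-carbon chain to the other, and C9-C3 is drawn cis in the reactant, which puts both ends on the same side of that double bond.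

Questions to keep open while reading the energies. How high is the saddle point for this hydrogen shift? What is the energy change from reactant to product? How does the answer depend on the level chosen for the energy, given that the structures were optimised only once, at B3LYP-D3(BJ)/def2-SVP?

Convention for these notes: energies are given in electronic energy at B3LYP-D3(BJ)/def2-SVP in the gas phase, unless something else is named, and a barrier is counted from the reactant at its lowest located minimum.

For the step at the level of the optimisation, the calculation finds a -7.5 kcal/mol reaction energy in electronic energy between the separate, relaxed molecules of the two sides at B3LYP-D3(BJ)/def2-SVP in the gas phase.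

Now the barrier across the levels: with the saddle point and the minima on both sides kept as optimised at B3LYP-D3(BJ)/def2-SVP, the barrier in electronic energy above the reactant at its lowest located minimum in the gas phase comes to 31.0 kcal/mol at B3LYP-D3(BJ)/def2-SVP, 33.0 kcal/mol at B3LYP/6-31G(d) and 34.8 kcal/mol at M06-2X/def2-TZVP.

Shifts, beginning with the single point that has the related name: set against B3LYP-D3(BJ)/def2-SVP, B3LYP/6-31G(d)//B3LYP-D3(BJ)/def2-SVP raises the barrier, counted from the reactant at its lowest located minimum, by 2.0 kcal/mol, both in electronic energy in the gas phase. Its energy change for the step comes out as a -8.5 kcal/mol reaction energy in electronic energy between the separate, relaxed molecules of the two sides at B3LYP/6-31G(d)//B3LYP-D3(BJ)/def2-SVP in the gas phase.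

Then the remaining single point: set against B3LYP-D3(BJ)/def2-SVP, M06-2X/def2-TZVP//B3LYP-D3(BJ)/def2-SVP raises the barrier, counted from the reactant at its lowest located minimum, by 3.8 kcal/mol, both in electronic energy in the gas phase. The step there has a -5.7 kcal/mol reaction energy in electronic energy between the separate, relaxed molecules of the two sides at M06-2X/def2-TZVP//B3LYP-D3(BJ)/def2-SVP in the gas phase.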